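`CC[N+:3]([B-:9](F)(F)[CH2:8][CH:2]=[CH2:7])=[C:5](C)C`

Six atoms form the ring in which the bonds change: N3, B9, C8, C2, C7 and C5, in that sequence around it. A sceptic starts from the drawing alone: `CC[N+:3]([B-:9](F)(F)[CH2:8][CH:2]=[CH2:7])=[C:5](C)C>>CC[N:3]([B:9](F)F)[C:5](C)(C)[CH2:7][CH:2]=[CH2:8]`. The step drawn here, read from left to right, is a transfer of the allyl group from boron to the imine carbon within the adduct of an allylborane with an imine, over a ring of six, giving an aminoborane.

Read the left side atom by atom. B9 carries two fluorines and a formal negative charge, and it is bonded to N3 and to C8. N3 carries a formal positive charge, an ethyl group and a double bond to C5. C5 bears two methyl groups. C8 is a methylene carbon bonded to C2, and C2 is joined by a double bond to C7, the terminal methylene carbon.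

Now the right side. C5 holds its two methyl groups, N3 and C7. C8 is the terminal carbon of a double bond to C2. B9 keeps its two fluorines and N3, and neither N3 nor B9 carries a formal charge on this side.

Count what the drawing demands. C7-C5 forms and C8-B9 breaks. Around the ring, C2-C8 rises to a double bond, C7-C2 drops to a single bond, and N3-C5 drops to a single bond. The three-carbon chain changes its point of attachment, from C8 on B9 to C7 on C5.

The rest has to come from the calculation, whose terms come next. Unless something else is named, barriers are counted from the minimum at the reactant end of the path and given in electronic energy, in the gas phase, at B3LYP-D3(BJ)/def2-SVP. Bond orders are Wiberg bond orders in the IAO basis.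

What separates C7 from C5 at a point close to the reactant end, and how long is C8-B9 there? Once 4% of the stretch of the path in which the bonds change lies behind, the electronic energy at B3LYP-D3(BJ)/def2-SVP in the gas phase has come to 4.2 kcal/mol above the minimum at the reactant end of the path; C7-C5 measures 2.69 Å (bond order 0.06), C8-B9 measures 1.66 Å (0.81).

Where does the transition state lie? The transition state is reached at 48% of the stretch of the path in which the bonds change.

Is that early or late? Early or late is judged here by the bond orders: on average the two forming and breaking bonds have come 44% of their way at the transition state (early under 40%, late over 60%), which makes it central; the place on the way, in per cent of the stretch, is a second measure.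

How high is the saddle point? The climb comes out as a barrier of 13.0 kcal/mol above the minimum at the reactant end of the path, in electronic energy at B3LYP-D3(BJ)/def2-SVP in the gas phase. A second opinion comes to a barrier of 16.8 kcal/mol above the minimum at the reactant end of the path, in electronic energy at ωB97M-V/def2-TZVP//B3LYP-D3(BJ)/def2-SVP in the gas phase. Along the path the bonds change in one stage.

What do C7-C5 and C8-B9 look like on the far side of the saddle point? Once 76% of the stretch of the path in which the bonds change lies behind, the electronic energy at B3LYP-D3(BJ)/def2-SVP in the gas phase has come to 1.1 kcal/mol above the minimum at the reactant end of the path; C7-C5 measures 1.69 Å (bond order 0.85), C8-B9 measures 2.16 Å (0.21).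

The path goes on beyond the point at 76% of that stretch: the energy there is still 13.4 kcal/mol above the minimum at the product end of the path. The calculation gives a reaction energy of -12.3 kcal/mol between the minima at the two ends of the path, in electronic energy at B3LYP-D3(BJ)/def2-SVP in the gas phase.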